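How high is the barrier of the step `CC(C)O[C:2]1=[CH:10][C:5](=[O:9])[C:4](=[O:6])[O:7]1>>CC(C)O[C:2]([CH:10]=[C:5]=[O:9])=[O:7].[C-:4]#[O+:6]`, and what does each level of theory give for that same saddle point?

The reactant as drawn is a five-membered ring of C2, C10, C5, C4 and O7. The isopropoxy group sits on C2, which also has a double bond to C10 and a single bond to the ring oxygen O7. C10 carries one hydrogen and is bonded to C5, a ring carbon with the carbonyl oxygen O9. C5 is bonded in turn to C4, which has the carbonyl oxygen O6 and is closed back to O7. As drawn, from left to right, this step is a loss of carbon monoxide from a furan-2,3-dione to an alpha-oxoketene.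

Reading the two sides against each other, O7-C4 breaks and C4-C5 breaks, so the ring opens and C4 departs with O6 as carbon monoxide. C4-O6 rises to the triple bond of that small molecule. In the open chain, O7-C2 rises to a double bond, C10-C2 drops to a single bond and C5-C10 rises to a double bond. The isopropoxy group stays on C2, and O9 stays on C5.

How high is the saddle point between these two sides, and how much energy separates the sides themselves? The saddle point and the minima on both sides were optimised at B3LYP-D3(BJ)/def2-SVP, and every other level below is a single point on those geometries. For the energies, barriers are counted from the reactant at its lowest located minimum; unless something else is named they are given in electronic energy, in the gas phase, at B3LYP-D3(BJ)/def2-SVP. The calculation gives a barrier in electronic energy above the reactant at its lowest located minimum at B3LYP-D3(BJ)/def2-SVP in the gas phase that comes to 18.2 kcal/mol. For the two sides of the step, the computed value is a 9.7 kcal/mol reaction energy in electronic energy between the separate, relaxed molecules of the two sides at B3LYP-D3(BJ)/def2-SVP in the gas phase.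

What does the dispersion term do to this barrier? At B3LYP-D3(BJ)/def2-SVP, in electronic energy, the D3(BJ) dispersion term moves the barrier, counted from the reactant at its lowest located minimum, by 0.0 kcal/mol, which counts as about the same. The next level leaves that term out. There the saddle point stands at a barrier in electronic energy above the reactant at its lowest located minimum at B3LYP/def2-SVP//B3LYP-D3(BJ)/def2-SVP in the gas phase that comes to 18.2 kcal/mol. The two sides are separated by a 6.8 kcal/mol reaction energy in electronic energy between the separate, relaxed molecules of the two sides at B3LYP/def2-SVP//B3LYP-D3(BJ)/def2-SVP in the gas phase.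

Now the basis set changes and the functional stays. This single point yields a barrier in electronic energy above the reactant at its lowest located minimum at B3LYP-D3(BJ)/6-31G(d)//B3LYP-D3(BJ)/def2-SVP in the gas phase that comes to 16.8 kcal/mol. For the two sides it yields a 9.7 kcal/mol reaction energy in electronic energy between the separate, relaxed molecules of the two sides at B3LYP-D3(BJ)/6-31G(d)//B3LYP-D3(BJ)/def2-SVP in the gas phase. Against the geometry's own level, going from B3LYP-D3(BJ)/def2-SVP to B3LYP-D3(BJ)/6-31G(d)//B3LYP-D3(BJ)/def2-SVP, in electronic energy in the gas phase, lowers the barrier, counted from the reactant at its lowest located minimum, by 1.4 kcal/mol.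

Next the basis set of the geometry's own level returns and the functional changes. The calculation now arrives at a barrier in electronic energy above the reactant at its lowest located minimum at PBE0-D3(BJ)/def2-SVP//B3LYP-D3(BJ)/def2-SVP in the gas phase that comes to 23.8 kcal/mol. The two sides come out with a 17.4 kcal/mol reaction energy in electronic energy between the separate, relaxed molecules of the two sides at PBE0-D3(BJ)/def2-SVP//B3LYP-D3(BJ)/def2-SVP in the gas phase. As a shift, going from B3LYP-D3(BJ)/def2-SVP to PBE0-D3(BJ)/def2-SVP//B3LYP-D3(BJ)/def2-SVP, in electronic energy in the gas phase, raises the barrier, counted from the reactant at its lowest located minimum, by 5.6 kcal/mol.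

Then the basis set changes under that same functional. This single point has a barrier in electronic energy above the reactant at its lowest located minimum at PBE0-D3(BJ)/def2-TZVP//B3LYP-D3(BJ)/def2-SVP in the gas phase that comes to 21.5 kcal/mol. Its value for the two sides is a 13.0 kcal/mol reaction energy in electronic energy between the separate, relaxed molecules of the two sides at PBE0-D3(BJ)/def2-TZVP//B3LYP-D3(BJ)/def2-SVP in the gas phase. As a shift, going from B3LYP-D3(BJ)/def2-SVP to PBE0-D3(BJ)/def2-TZVP//B3LYP-D3(BJ)/def2-SVP, in electronic energy in the gas phase, raises the barrier, counted from the reactant at its lowest located minimum, by 3.3 kcal/mol.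

One further functional remains, again on the basis set of the geometry's own level. Here the saddle point stands at a barrier in electronic energy above the reactant at its lowest located minimum at ωB97X-D/def2-SVP//B3LYP-D3(BJ)/def2-SVP in the gas phase that comes to 22.3 kcal/mol. The two sides are separated by a 10.1 kcal/mol reaction energy in electronic energy between the separate, relaxed molecules of the two sides at ωB97X-D/def2-SVP//B3LYP-D3(BJ)/def2-SVP in the gas phase. Finally, going from B3LYP-D3(BJ)/def2-SVP to ωB97X-D/def2-SVP//B3LYP-D3(BJ)/def2-SVP, in electronic energy in the gas phase, raises the barrier, counted from the reactant at its lowest located minimum, by 4.1 kcal/mol. Outside that comparison, ωB97M-V/def2-TZVP, which benchmarks usually find more accurate, gives this step a barrier of 17.6 kcal/mol and a reaction energy of +2.4 kcal/mol on the same geometries.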